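The bonds to be made and broken stand in the drawing `N#Cc1cccc([C:1]#[CH:2])c1.C1CO[BH:8]O1>>N#Cc1cccc(/[CH:1]=[CH:2]/[B:8]2OCCO2)c1`: C2-B8 forms, C1-H8 forms, and B8-H8 breaks. On the left stands the alkyne `[CH:2]#[C:1]c1cccc(C#N)c1`. Its triple bond joins C1 and C2; C1 carries the benzene ring, and C2 is the terminal carbon with one hydrogen of its own. The ring also bears a cyano group, placed meta to C1, and this group keeps all its bonds in the drawing. Beside it stands the borane `[BH:8]1OCCO1`, a five-membered ring of boron, two oxygens and two carbons. Its boron atom, B8, carries H8 as its only bond outside the ring. On the right, the drawing `N#Cc1cccc(/[CH:1]=[CH:2]/[B:8]2OCCO2)c1` has B8 on C2 and the former H8 on C1, with a double bond between C1 and C2 and the five-membered ring still in place. B8 and the benzene ring stand trans across that double bond. As drawn, from left to right, this step is a hydroboration of an alkyne by a free monomeric borane, boron and hydrogen adding to one side over four centres. The four centres are C1, C2, B8 and H8.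

For the energies along the path, unless something else is named, an energy here is an electronic energy at B3LYP-D3(BJ)/def2-SVP in the gas phase and a barrier is counted from the complex of the two partners. For the bonds at C1, C2 and B8, the bond orders are of Wiberg's kind, in the IAO basis. The path has a single stage. Where on that path does the transition state lie? The transition state lies at 38% of the stretch of the path in which the bonds change. B8, C2, C1 and H8 are the atoms to look at there, through C2-B8, C1-H8 and B8-H8. 38% into the stretch of the path in which the bonds change, the electronic energy at B3LYP-D3(BJ)/def2-SVP in the gas phase stands at 41.1 kcal/mol above the complex of the two partners; C2-B8 is 1.77 Å long (bond order 0.52), C1-H8 is 1.70 Å long (0.16), B8-H8 is 1.27 Å long (0.66). How high is the climb to this point? The calculation gives a barrier of 41.1 kcal/mol at B3LYP-D3(BJ)/def2-SVP in the gas phase, in electronic energy, above the complex of the two partners. A second level gives a barrier of 41.0 kcal/mol at ωB97M-V/def2-TZVP//B3LYP-D3(BJ)/def2-SVP in the gas phase, in electronic energy, above the complex of the two partners. How much of their change in bond order have C2-B8, C1-H8 and B8-H8 made at the transition state? The three forming and breaking bonds have made 33% of their change in bond order at the transition state, on average: by that measure (under 40% early, over 60% late) it is early; where it lies on the way, in per cent of the stretch, is another measure.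

H8 is bonded to B8 on the left of the drawing and to C1 on the right. The next atom to look at is H8, and beside it the bond C2-B8. 99% into the stretch of the path in which the bonds change, the electronic energy at B3LYP-D3(BJ)/def2-SVP in the gas phase stands at 12.7 kcal/mol below the complex of the two partners; C2-B8 is 1.53 Å long (bond order 0.95), C1-H8 is 1.10 Å long (0.89), B8-H8 is 1.97 Å long (0.04). From the point at 99% of that stretch the energy has 34.3 kcal/mol yet to fall to the minimum at the product end of the path. The calculation finds a reaction energy of -47.0 kcal/mol at B3LYP-D3(BJ)/def2-SVP in the gas phase, in electronic energy, between the minima at the two ends of the path.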